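A: In `COc1cccc(/[CH:4]=[CH:8]/C(=[OH+])[CH:6]=[CH2:5])c1>>COc1cccc([C@H:4]2[CH2:5][CH+:6]C(O)=[CH:8]2)c1`, one bond has to be made, C5-C4, and none is broken outright: C5-C6 and C8-C4 each drop to a single bond, and the bond from C8 to the carbonyl carbon rises to a double bond.

B: Where do these atoms sit in the reactant?

A: With the unlabelled carbon that bears the oxygen, they form a chain of five carbons. C5 is the terminal methylene, double-bonded to C6. C6 is attached to the oxygen-bearing carbon, that carbon is attached to C8, and C8 is double-bonded to C4.

B: So C5 and C4 are the two ends of the chain?

A: Yes, and C4 also carries the aryl ring. C5 and C4 are the chain ends, so joining them closes a five-membered ring. As drawn in the product, its members are C4, C5, C6, C8 and the carbon bearing the oxygen.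

B: Where does the positive charge stand as drawn?

A: In the reactant, the formal charge stands on the protonated carbonyl oxygen. In the product, that oxygen is a hydroxyl group and the formal charge stands on C6.

B: Does any hydrogen change its atom?

A: None does. C4, C6 and C8 each hold one hydrogen on both sides, C5 holds two, and the oxygen keeps its own, so the step is an isomerisation.

B: And the aryl ring?

A: Its methoxy group stands meta to the ring carbon attached to C4, and no bond of that ring changes. C4 itself is an alkene carbon in the reactant and a stereocentre in the product, bearing hydrogen, the aryl ring, C5 and C8.

B: How high is the barrier to this closure?

A: Each number in a solvent rests on single points at the gas-phase geometries, in electronic energy at B3LYP-D3(BJ)/def2-SVP, and is set against the gas phase; the barrier is counted from the minimum at the reactant end of the path; up to 0.5 kcal/mol counts as about the same. In the calculation, the closure has a barrier of 23.8 kcal/mol in the gas phase.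

B: Acetonitrile lowers the barrier by 2.6 kcal/mol in the conductor-like model and lowers it by 3.7 kcal/mol in SMD.

A: Toluene lowers the barrier by 1.5 kcal/mol in the conductor-like model and lowers it by 2.2 kcal/mol in SMD.

B: Of the two solvents in the conductor-like model, acetonitrile gives the lower barrier, by 1.1 kcal/mol.

A: By charge is meant the IAO charge. The labelled atoms are C4, C5, C6 and C8, the four chain carbons of the two double bonds as drawn: C5-C4 forms, and C5-C6 and C8-C4 each drop to a single bond.

B: At the transition state the labelled atoms bear 0.14 e less charge, signs aside, than at the reactant end of the path. In every 100 steps computed alike whose labelled atoms bear over 0.10 e less charge, signs aside, at the transition state, acetonitrile in the conductor-like model lowers the barrier in 31, raises it in 34 and leaves it about the same in 35: this step belongs to the 31 with the lower barrier; in SMD acetonitrile lowers this step's barrier.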